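`C[CH:4](C)[C:9](C)(C)[Se@:2](C)=[O:7]`

Selenium Se2 carries a methyl group and the oxygen O7, and it is bonded to C9, which bears two methyl groups. Next to C9 stands C4, with two methyl groups of its own and the hydrogen H4. The reaction as drawn is `C[CH:4](C)[C:9](C)(C)[Se@:2](C)=[O:7]>>C[C:4](C)=[C:9](C)C.C[Se:2][OH:7]`.

The step drawn here, read from left to right, is a selenoxide syn elimination.

The H4-O7 bond forms, H4-C4 breaks, C9-Se2 breaks, and C4-C9 rises to a double bond.

How high should the barrier be, judging from these structures? The forecaster reasoned that the carbon-selenium bond at the fully substituted C9 would be weak and eager to break. It expected the alkene growing between C4 and C9 to be well stabilized by its four methyl groups. The forecaster thought that the tertiary H4 would transfer easily. It reasoned that the strong H4-O7 bond would offset part of the cost of the bonds that break.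

And what about the energy balance of the whole step? The forecaster reasoned that giving up C9-Se2 and H4-C4 for a pi bond and a strong H4-O7 bond should release energy. It reasoned that the loss of the selenium-oxygen double bond would take back part of that gain. The forecaster assumed that the split into two molecules would add little to the electronic energy.

What, then, is the height of the climb? Unless something else is named, an energy here is an electronic energy at ωB97M-V/def2-TZVP on geometries from B3LYP-D3(BJ)/def2-SVP in the gas phase, and a barrier is counted from the reactant at its lowest located minimum. The calculation arrives at a barrier in electronic energy above the reactant at its lowest located minimum at ωB97M-V/def2-TZVP//B3LYP-D3(BJ)/def2-SVP in the gas phase that comes to 26.1 kcal/mol. The blind forecast of 20.0 kcal/mol for the barrier in electronic energy above the reactant at its lowest located minimum at ωB97M-V/def2-TZVP//B3LYP-D3(BJ)/def2-SVP in the gas phase came out 6.1 kcal/mol too low.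

How does the climb read in other kinds of energy? Adding zero-point energy yields a barrier in electronic energy with zero-point energy above the reactant at its lowest located minimum at ωB97M-V/def2-TZVP//B3LYP-D3(BJ)/def2-SVP in the gas phase that comes to 22.6 kcal/mol. Enthalpy brings a barrier in enthalpy above the reactant at its lowest located minimum at ωB97M-V/def2-TZVP//B3LYP-D3(BJ)/def2-SVP in the gas phase that comes to 22.6 kcal/mol. Harmonic free energy shows a barrier in free energy (harmonic, 1 atm) above the reactant at its lowest located minimum at ωB97M-V/def2-TZVP//B3LYP-D3(BJ)/def2-SVP in the gas phase that comes to 22.5 kcal/mol. Grimme's treatment of the low modes gives a barrier in free energy (low modes after Grimme, 1 atm) above the reactant at its lowest located minimum at ωB97M-V/def2-TZVP//B3LYP-D3(BJ)/def2-SVP in the gas phase that comes to 22.5 kcal/mol. For dissolved molecules, the standard state of a free energy is the fixed concentration to which every species is referred. The switch to that state gives a barrier in free energy (harmonic, 1 M) above the reactant at its lowest located minimum at ωB97M-V/def2-TZVP//B3LYP-D3(BJ)/def2-SVP in the gas phase that comes to 22.5 kcal/mol. Low modes after Grimme in that state give a barrier in free energy (low modes after Grimme, 1 M) above the reactant at its lowest located minimum at ωB97M-V/def2-TZVP//B3LYP-D3(BJ)/def2-SVP in the gas phase that comes to 22.5 kcal/mol.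

From where is the climb counted? The path has a starting point of its own, and from there the calculation reports a barrier in electronic energy above the minimum at the reactant end of the path at ωB97M-V/def2-TZVP//B3LYP-D3(BJ)/def2-SVP in the gas phase that comes to 23.5 kcal/mol.

Where does the step lead? The path ends with a -9.7 kcal/mol reaction energy in electronic energy between the minima at the two ends of the path at ωB97M-V/def2-TZVP//B3LYP-D3(BJ)/def2-SVP in the gas phase. The same two ends show a -12.8 kcal/mol reaction energy in electronic energy between the minima at the two ends of the path at B3LYP-D3(BJ)/def2-SVP in the gas phase. The separated products bring a 0.3 kcal/mol reaction energy in electronic energy between the separate, relaxed molecules of the two sides at ωB97M-V/def2-TZVP//B3LYP-D3(BJ)/def2-SVP in the gas phase. As to the balance of the step, the blind forecast of -12.0 kcal/mol for the reaction energy in electronic energy between the separate, relaxed molecules of the two sides at ωB97M-V/def2-TZVP//B3LYP-D3(BJ)/def2-SVP in the gas phase came out 12.3 kcal/mol too low.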